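`O=[C:8]1[CH:9]=[CH:5][C@H:6]1c1ccco1`

A furan ring and one hydrogen sit on C6 in `O=[C:8]1[CH:9]=[CH:5][C@H:6]1c1ccco1>>O=[C:8]=[CH:9]/[CH:5]=[CH:6]/c1ccco1`, the furan joined through its carbon next to the furan oxygen. As drawn, from left to right, this step is an electrocyclic ring opening of a cyclobutenone to a vinylketene.

What else surrounds C6 in the four-membered ring? C6 is bonded to C8, the carbonyl carbon, and to C5. C5 and C9 each bear one hydrogen and share the carbon-carbon double bond of the ring, and C9 is bonded to C8.

Which bond of that ring breaks? C8-C6 breaks, and the four-membered ring opens into a chain running C8, C9, C5, C6, with the furan ring at the C6 end.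

What is new in the product? C8-C9 rises to a double bond, C5-C6 rises to a double bond, and C9-C5 drops to a single bond. C8 now bears two double bonds, one to the oxygen and one to C9, which makes up the ketene end of the chain. C6 now carries the furan ring, its hydrogen and a double bond to C5.

On geometries from B3LYP-D3(BJ)/def2-SVP throughout: electronic energies in the gas phase, with barriers from the minimum at the reactant end of the path.

The barrier of this step: 21.4 kcal/mol at M06-2X/def2-TZVP; 22.8 kcal/mol at ωB97M-V/def2-TZVP; the move, +1.4 kcal/mol. Among the 127 steps of its class computed alike the median move is +1.0 kcal/mol; between +0.6 kcal/mol and +1.5 kcal/mol lie eight of ten: this step lies inside that span. The class's median added to the barrier at M06-2X/def2-TZVP estimates the barrier at ωB97M-V/def2-TZVP for a next step computed alike, 0.5 kcal/mol being the allowance: in the class itself that held for eight of ten or more of the steps. This step's own barriers, 21.4 kcal/mol at M06-2X/def2-TZVP and 22.8 kcal/mol at ωB97M-V/def2-TZVP, differ by 1.4 kcal/mol; the median puts the sum at 22.4 kcal/mol, a distance of 0.4 kcal/mol: within the allowance. This step belongs to the 127 steps counted.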